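`CCS/[CH:3]=[CH:6]/[CH:5]=[CH2:2].[CH2:8]=[CH2:4]`

Both reactions join a monosubstituted butadiene to ethylene, and the two dienes, `[CH2:2]=[CH:5]/[CH:6]=[CH:3]/SCC` and `[CH2:2]=[CH:5]/[CH:6]=[CH:3]/C(F)(F)F`, differ in one group. The ethylthio group is bound through sulfur in one diene and the trifluoromethyl group through carbon in the other, each on C3. C3 is itself a reacting atom: C3-C4 forms to ethylene, and C2-C8 forms at the other end of the diene. C5-C6 rises to a double bond, while C2-C5, C6-C3 and C8-C4 each drop to a single bond. The products are six-membered rings, `CCS[C@@H:3]1[CH:6]=[CH:5][CH2:2][CH2:8][CH2:4]1` and `FC(F)(F)[C@H:3]1[CH:6]=[CH:5][CH2:2][CH2:8][CH2:4]1`, with the group still on C3.

From the structures the forecaster reasoned that the comparison would turn on how each group changes the diene end that bonds to C4. The forecaster pictured the sulfur lone pair conjugating into the diene, which would raise the occupied frontier orbital. It reasoned that the main stabilizing interaction should run from that orbital to the empty orbital of ethylene. A donor on the diene should therefore lower the energy of the transition state. The forecaster expected the trifluoromethyl group to pull density out of the diene by induction. The forecaster argued that ethylene would give little compensation through the reverse interaction. The forecaster concluded that the ethylthio member would have the lower barrier by a gap that it also estimated.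

Barriers are counted from the separated molecules; unless something else is named they are given in electronic energy, in the gas phase, at ωB97M-V/def2-TZVP//B3LYP-D3(BJ)/def2-SVP. The blind forecast that the ethylthio member would have the lower barrier does not hold: the barrier in electronic energy above the separated molecules at ωB97M-V/def2-TZVP//B3LYP-D3(BJ)/def2-SVP in the gas phase for the ethylthio member, 22.6 kcal/mol, is higher than that for the trifluoromethyl member, 20.8 kcal/mol. On the size of the gap, the blind forecast of 2.0 kcal/mol for the gap by which the ethylthio member would lie below the other, both barriers taken in electronic energy above the separated molecules at ωB97M-V/def2-TZVP//B3LYP-D3(BJ)/def2-SVP in the gas phase, came out 3.8 kcal/mol too large. In the calculation, the barrier in electronic energy above the separated molecules at ωB97M-V/def2-TZVP//B3LYP-D3(BJ)/def2-SVP in the gas phase of the ethylthio member lies 1.8 kcal/mol above that of the trifluoromethyl member.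

At the transition state the question goes to C3-C4, the new bond at the substituted carbon, and then to C2-C8. By bond order is meant the Wiberg bond order in the IAO basis, at B3LYP-D3(BJ)/def2-SVP. The two members are about the same in the mean share of their change in bond order that the two forming bonds have made, the share of its change in bond order that C2-C8 has made and the share of its change in bond order that C3-C4 has made, all at the transition state. At the transition state of the trifluoromethyl member, C2-C8 and C3-C4 are about equally far along. The evenness of the two forming bonds is given by a synchronicity of 0.91 at the transition state of the ethylthio member and a synchronicity of 0.96 at the transition state of the trifluoromethyl member. On the position along the path, the transition state is early in both members.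

At the end of the step, the reaction energy in electronic energy between the separate, relaxed molecules of the two sides at ωB97M-V/def2-TZVP//B3LYP-D3(BJ)/def2-SVP in the gas phase for the ethylthio member, -46.1 kcal/mol, is higher than that for the trifluoromethyl member, -50.1 kcal/mol. The two members can be set side by side once more by their barriers. The barrier in electronic energy above the separated molecules at B3LYP-D3(BJ)/def2-SVP in the gas phase for the trifluoromethyl member, 14.2 kcal/mol, is lower than that for the ethylthio member, 16.5 kcal/mol.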